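Student: The nitrile oxide can add to the methylcyclopropene in two orientations; which barrier does the calculation put below the other, and by how much?

Let us begin with what the drawings show. The dipole is `O=[N+]([O-])c1ccc([C:9]#[N+:6][O-:4])cc1`. Its carbon end C9 carries the nitrophenyl ring, N6 sits in the middle, and the oxygen end O4 carries nothing but its formal negative charge. The partner is `C[C:1]1=[CH:3]C1`, a ring of three carbons. Its double bond joins C1, which bears the methyl group, to C3, which bears only a hydrogen. The two ends of each molecule differ, so two orientations are possible.

On the methyl-bearing carbon at carbon path, C9-C1 forms and O4-C3 forms, giving `C[C@@:1]12C[C@@H:3]1[O:4][N:6]=[C:9]2c1ccc([N+](=O)[O-])cc1`. On the methyl-bearing carbon at oxygen path, C9-C3 forms and O4-C1 forms, giving `C[C@@]12C[C@@H]1C(c1ccc([N+](=O)[O-])cc1)=NO2`. In both products a new ring of five atoms shares an edge with the three-membered ring, the triple bond of the dipole is drawn as a double bond, and the C1-C3 double bond has become a single bond.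

What would one say from the structures alone? A forecaster who saw no numbers gave two arguments. The forecaster reasoned that the aryl-bearing end of the dipole would go to the alkene carbon without the methyl group, and that the bare oxygen would take the methyl-bearing carbon. The forecaster argued that joining the dipole carbon to the methyl-bearing carbon would press the aryl ring against the methyl group. The forecaster also thought that the methyl group would make the alkene the nucleophilic partner, with its occupied frontier orbital expected to be weighted toward the unsubstituted carbon. The dipole carbon was thought to be the electrophilic end, and the nitro group should sharpen that. The forecaster expected that the path with the methyl-bearing carbon at oxygen would have the lower barrier. The gap was expected to be small, since the forecaster thought that both barriers would be low.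

For the energies, the level is ωB97M-V/def2-TZVP//B3LYP-D3(BJ)/def2-SVP in the gas phase and the energies are given in electronic energy, unless something else is named; a barrier is counted from the separated molecules. On the order of the two barriers, the blind forecast that the methyl-bearing carbon at oxygen path would have the lower barrier holds: the barrier in electronic energy above the separated molecules at ωB97M-V/def2-TZVP//B3LYP-D3(BJ)/def2-SVP in the gas phase on the methyl-bearing carbon at carbon path, 12.4 kcal/mol, is higher than that on the methyl-bearing carbon at oxygen path, 9.2 kcal/mol. The blind forecast of 2.5 kcal/mol for the gap by which the methyl-bearing carbon at oxygen path would lie below the other, both barriers taken in electronic energy above the separated molecules at ωB97M-V/def2-TZVP//B3LYP-D3(BJ)/def2-SVP in the gas phase, came out 0.7 kcal/mol too small, which counts as a hit.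

Now follow each path to its saddle point, where the reacting atoms form a ring of five atoms. The optimised structure has 2.32 Å for C9-C1 and 2.32 Å for O4-C3 at the transition state of the methyl-bearing carbon at carbon path. The other saddle point shows 2.29 Å for C9-C3 and 2.49 Å for O4-C1 at the transition state of the methyl-bearing carbon at oxygen path.

How far have the bonds come? Here the bond orders are of Wiberg's kind, in the IAO basis, at B3LYP-D3(BJ)/def2-SVP. In both cases the answer is the same kind: the transition state is early in both paths. Side by side, the mean share of their change in bond order that the two forming bonds have made at the transition state of the methyl-bearing carbon at oxygen path, 19%, and that at the transition state of the methyl-bearing carbon at carbon path, 22%, are about the same. Within the first orientation, at the transition state of the methyl-bearing carbon at carbon path, C9-C1 and O4-C3 are about equally far along. As a measure of how evenly all the changing bonds move, the synchronicity at the transition state of the methyl-bearing carbon at oxygen path, 0.82, is smaller than that at the transition state of the methyl-bearing carbon at carbon path, 0.96.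

The products differ in energy too: the reaction energy in electronic energy between the separate, relaxed molecules of the two sides at ωB97M-V/def2-TZVP//B3LYP-D3(BJ)/def2-SVP in the gas phase on the methyl-bearing carbon at oxygen path, -76.9 kcal/mol, is lower than that on the methyl-bearing carbon at carbon path, -73.7 kcal/mol.

You may also ask what the geometry's own level says about the barriers, and there the barrier in electronic energy above the separated molecules at B3LYP-D3(BJ)/def2-SVP in the gas phase on the methyl-bearing carbon at carbon path, 8.7 kcal/mol, is higher than that on the methyl-bearing carbon at oxygen path, 5.1 kcal/mol.

That brings us back to your question. In the calculation, the barrier in electronic energy above the separated molecules at ωB97M-V/def2-TZVP//B3LYP-D3(BJ)/def2-SVP in the gas phase of the methyl-bearing carbon at carbon path lies 3.2 kcal/mol above that of the methyl-bearing carbon at oxygen path. Accordingly, the methyl-bearing carbon at oxygen path is favoured over the methyl-bearing carbon at carbon path, of the paths computed.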